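What happens to the atoms in this step, and how high is its barrier?

Start with what sits on the reacting atoms. The alkyne `FC(F)(F)[C:7]#[CH:6]` has two carbons joined by a triple bond: C7 carries the trifluoromethyl group, and C6, the terminal carbon, carries one hydrogen. The borane `C1CO[BH:1]O1` has its boron, B1, in a five-membered ring, bound there to two oxygens that are linked through two methylene carbons; the third bond of B1 goes to the hydrogen H1. The reaction as drawn is `FC(F)(F)[C:7]#[CH:6].C1CO[BH:1]O1>>FC(F)(F)/[CH:7]=[CH:6]/[B:1]1OCCO1`. The step drawn here, read from left to right, is a hydroboration of an alkyne by a free monomeric borane, boron and hydrogen adding to one side over four centres.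

Now take the bonds one by one. Two bonds form, C6-B1 and C7-H1, and one breaks, B1-H1. The triple bond C6-C7 becomes a double bond. The product `FC(F)(F)/[CH:7]=[CH:6]/[B:1]1OCCO1` is an alkene: C6 now bears the boron ring and its own hydrogen, while C7 bears the former H1 and the trifluoromethyl group, and the boron ring and the trifluoromethyl group are drawn on opposite sides of the double bond.

In this class two molecules meet at the saddle point; its barriers here are measured from the separated molecules, at B3LYP-D3(BJ)/def2-SVP, gas phase, on that level's own geometries and harmonic frequencies. Vibrations keep half a quantum each even at absolute zero: the zero-point energy; its change on the way to the saddle point goes into the barrier. This step's barrier is 33.7 kcal/mol in electronic energy and 33.5 kcal/mol with zero-point energy: a correction of -0.2 kcal/mol. The class is counted over 76 steps: their median correction is +1.8 kcal/mol, and four in five of them fall between +0.1 kcal/mol and +2.2 kcal/mol; the step told here lies under that range. For a further step of the class: its electronic barrier plus 1.8 kcal/mol, margin 1.7 kcal/mol: enough in at least four of five counted steps. On this step the rule predicts 35.5 kcal/mol, the calculation finds 33.5 kcal/mol, 2.0 kcal/mol away, outside the margin.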